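Notes to self on the sulfur version of the allyl vinyl rearrangement, starting from what is drawn. The reactant is `Fc1cccc([C:5]([S:7][CH2:3][CH:2]=[CH2:1])=[CH2:4])c1`. S7 sits between two carbon pieces: on one side the allyl chain C3, C2, C1, with a terminal methylene at C1; on the other side C5, which carries the terminal methylene C4 and the fluorophenyl ring. The fluorine is meta to the carbon that holds C5, so it is not on any reacting atom. The product is `Fc1cccc([C:5](=[S:7])[CH2:4][CH2:1][CH:2]=[CH2:3])c1`.

Reading the two drawings against each other: C4-C1 forms and S7-C3 breaks. C5-S7 rises to a double bond, and C3-C2 rises to a double bond as well. C4-C5 drops to a single bond, and C2-C1 drops to a single bond. One bond forms, one breaks, and the four others trade their orders around the loop. At the saddle point the reacting atoms form a ring of six atoms, and the calculation finds it in the boat shape.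

The saddle point and the minima on both sides were optimised at B3LYP-D3(BJ)/def2-SVP; the other levels are single points on those structures. Questions I want answered for later: how high is the barrier at each level? What does the dispersion term do to it? How does the reaction energy come out at each level?

Convention before any energy: what follows is electronic energy at B3LYP-D3(BJ)/def2-SVP in the gas phase wherever nothing else is named, with each barrier counted from the reactant at its lowest located minimum.

Barriers, level by level: keeping the structures of the saddle point and of the minima on both sides as B3LYP-D3(BJ)/def2-SVP gave them, the barrier in electronic energy above the reactant at its lowest located minimum in the gas phase is 23.8 kcal/mol at B3LYP-D3(BJ)/def2-SVP, 24.7 kcal/mol at B3LYP/def2-SVP and 25.6 kcal/mol at PBE0-D3(BJ)/def2-SVP.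

Reaction energies next. The geometry's own level yields a -4.8 kcal/mol reaction energy in electronic energy between the separate, relaxed molecules of the two sides at B3LYP-D3(BJ)/def2-SVP in the gas phase. With the dispersion term left off, the result is a -6.1 kcal/mol reaction energy in electronic energy between the separate, relaxed molecules of the two sides at B3LYP/def2-SVP//B3LYP-D3(BJ)/def2-SVP in the gas phase. The third level returns a -5.3 kcal/mol reaction energy in electronic energy between the separate, relaxed molecules of the two sides at PBE0-D3(BJ)/def2-SVP//B3LYP-D3(BJ)/def2-SVP in the gas phase.

Now the shifts of the barrier. For the dispersion term: at B3LYP-D3(BJ)/def2-SVP, in electronic energy, the D3(BJ) dispersion term moves the barrier, counted from the reactant at its lowest located minimum, by 0.9 kcal/mol, which counts as about the same. For the other level: set against B3LYP-D3(BJ)/def2-SVP, PBE0-D3(BJ)/def2-SVP//B3LYP-D3(BJ)/def2-SVP raises the barrier, counted from the reactant at its lowest located minimum, by 1.8 kcal/mol, both in electronic energy in the gas phase.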